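`FC(F)[C:1]#[N+:6][S-:4].CC[C:8](C1CC1)=[O:7]`

Are C1-O7 and S4-C8 the bonds to be made, and is any bond to be broken, in `FC(F)[C:1]#[N+:6][S-:4].CC[C:8](C1CC1)=[O:7]>>CC[C@:8]1(C2CC2)[S:4][N:6]=[C:1](C(F)F)[O:7]1`?

As drawn, from left to right, this step is a 1,3-dipolar cycloaddition of a nitrile sulfide to a carbonyl group.

Both are new on the product side: C1-O7 forms and S4-C8 forms. No pair of atoms bonded on the left comes apart. O7-C8 drops to a single bond, and C1-N6, drawn triple on the left, is drawn double on the right.

What are the two molecules on the left? In the nitrile sulfide, a chain runs from C1 through N6 to S4, with a formal plus charge on N6 and a formal minus charge on S4. C1 carries a difluoromethyl group. The other molecule is a ketone: O7 is doubly bonded to C8, and C8 carries an ethyl group and a cyclopropyl group.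

What stands on the right? A single molecule with no formal charges, built on a five-membered ring of O7, C1, N6, S4 and C8. What does each carbon of the new bonds hold? C1 holds O7, N6 and the difluoromethyl group. C8 holds four different partners, O7, S4, the ethyl group and the cyclopropyl group, and is drawn with one defined configuration.

Only the level of the energy changes: the geometries are those of B3LYP-D3(BJ)/def2-SVP; a reaction energy is the difference between the separate, relaxed molecules of the two sides; all energies are electronic energies in the gas phase. At B3LYP-D3(BJ)/def2-SVP this step's reaction energy is -34.5 kcal/mol; at ωB97M-V/def2-TZVP it is -42.6 kcal/mol, a shift of -8.1 kcal/mol. Among the 63 steps counted for this class, the shift has its median at -8.3 kcal/mol; -10.0 kcal/mol to -6.9 kcal/mol holds eight of ten; this step, one of those counted, lies inside that span. For a further step of this class, its reaction energy at B3LYP-D3(BJ)/def2-SVP less 8.3 kcal/mol stands for the one at ωB97M-V/def2-TZVP, usually to within 1.7 kcal/mol, as far as that span reaches from the median; that margin is on the change of level alone. On this step: -34.5 kcal/mol less 8.3 kcal/mol gives -42.8 kcal/mol; at ωB97M-V/def2-TZVP the calculation gives -42.6 kcal/mol, a gap of 0.2 kcal/mol, inside the margin.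

How often such an estimate holds was counted on some computed cases of the class; for further cases it may hold less often.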